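Which bonds have to be made and broken in the step `c1ccc([C:8]#[N+:1][CH2-:7])cc1.C[C:2](C(F)F)=[O:9]>>C[C@:2]1(C(F)F)[C:8](c2ccccc2)=[N:1][CH2:7][O:9]1`, and what stands on each of its two sides?

The step drawn here, read from left to right, is a 1,3-dipolar cycloaddition of a nitrile ylide to a carbonyl group.

Two bonds have to be made, C8-C2 and C7-O9. C8-C2 joins the phenyl-bearing carbon of the ylide to the carbonyl carbon, and C7-O9 joins the methylene end of the ylide to the carbonyl oxygen. No bond has to be broken outright: C2-O9 drops to a single bond, and the carbon-nitrogen triple bond of the left-hand side becomes a double bond.

Two molecules stand on the left. The first, `[CH2-:7][N+:1]#[C:8]c1ccccc1`, is the nitrile ylide, a chain of C8, N1 and C7 with a formal positive charge on N1 and a formal negative charge on C7. The second, `C[C:2](=[O:9])C(F)F`, is a ketone, and its carbonyl carbon C2 carries a methyl group and a difluoromethyl group.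

One neutral molecule stands on the right, `C[C@@:2]1(C(F)F)[O:9][CH2:7][N:1]=[C:8]1c1ccccc1`. Its ring has five members, one of them oxygen and one nitrogen. In this ring C2 and C8 are neighbours, and the methylene carbon C7 lies between N1 and O9. C2 carries four different groups on the right and is drawn with one configuration.

The class is one in which two molecules become one; geometries, harmonic frequencies and energies are all computed at B3LYP-D3(BJ)/def2-SVP in the gas phase; each reaction energy is the difference between the separate, relaxed molecules of the two sides: what the product side has, less what the reactant side has; 298.15 K, every species an ideal gas at 1 atm.

This step's reaction energy: -58.6 kcal/mol in electronic energy, -37.8 kcal/mol in free energy; the correction is +20.8 kcal/mol.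

+16.6 kcal/mol is the entropy term by itself: two freely moving molecules have become one, which trades translation and rotation for vibration; zero-point energy and thermal enthalpy make up the other +4.2 kcal/mol of the correction.

Whatever the class, over 22,021 computed steps in which two molecules become one, the largest with 28 non-hydrogen atoms, the median correction is +18.1 kcal/mol, four in five from +16.1 kcal/mol to +19.7 kcal/mol; so a step of no known class is estimated by its electronic reaction energy plus 18.1 kcal/mol, with 2.0 kcal/mol as the margin. The margin is too narrow for some kinds of joining, though, whose correction is only about 15 kcal/mol.

Among 51 counted steps of this class the median correction is +19.9 kcal/mol; +18.4 kcal/mol to +20.6 kcal/mol holds four in five; the step told here stands over that range.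

The finer rule puts the reaction energy in free energy of a further step of the class at its electronic reaction energy plus 19.9 kcal/mol, margin 1.5 kcal/mol, that range's farthest reach from its median; the two margins come from how far the corrections scatter; the error of the level itself is in neither.

This step by the coarser rule: -40.5 kcal/mol, against -37.8 kcal/mol from the calculation, a gap of 2.7 kcal/mol, outside that rule's margin of 2.0 kcal/mol.

With the class's median instead, -58.6 kcal/mol plus 19.9 kcal/mol makes -38.7 kcal/mol, 0.9 kcal/mol away from the computed -37.8 kcal/mol, inside the class's margin of 1.5 kcal/mol; of the two the class's rule lands nearer; since the class's margin is the longer side of the class's range, a step beyond the end nearer the median can still lie inside that margin.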